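The step is drawn as `[CH:9]#[N+:2][NH-:1].CC(C)OC[C:3]#[CH:4]>>CC(C)OC[c:3]1[cH:9][n:2][nH:1][cH:4]1`. In the first partner, C9 bears one hydrogen and a triple bond to N2, which carries the formal positive charge. N1, attached to N2, bears one hydrogen and the formal negative charge. In the second partner, C4 is the alkyne end with a hydrogen, while C3 carries the isopropoxymethyl group. Two bonds form, C9-C3 and N1-C4, and a ring of five atoms closes.

The step drawn here, read from left to right, is a 1,3-dipolar cycloaddition of a nitrile imine to an alkyne.

The forecaster reasoned that the carbon end of the dipole would normally prefer the unsubstituted alkyne carbon. It expected the substituent on C3 to mismatch the orbital pairing slightly. The forecaster judged this orientation to be the less favorable of the two. The forecaster concluded that a reactive high-energy dipole should still keep the barrier in check. The forecaster reasoned that the step would trade a carbon-carbon pi bond and the formal triple bond of the dipole for two strong sigma bonds and an aromatic ring; it expected the energy to run strongly downhill.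

For the energies below, unless something else is named, an energy here is an electronic energy at ωB97M-V/def2-TZVP on geometries from B3LYP-D3(BJ)/def2-SVP in the gas phase and a barrier is counted from the separated molecules. The calculation puts the saddle point at a barrier of 7.0 kcal/mol above the separated molecules, in electronic energy at ωB97M-V/def2-TZVP//B3LYP-D3(BJ)/def2-SVP in the gas phase. The blind forecast of 11.0 kcal/mol for the barrier in electronic energy above the separated molecules at ωB97M-V/def2-TZVP//B3LYP-D3(BJ)/def2-SVP in the gas phase lies 4.0 kcal/mol over the calculated value.

The complex of the two partners offers a second starting point, and from there the climb comes to a barrier of 12.2 kcal/mol above the complex of the two partners, in electronic energy at ωB97M-V/def2-TZVP//B3LYP-D3(BJ)/def2-SVP in the gas phase. The same two zeros can also be compared with the energies of the optimisation itself. Counted from the complex of the two partners the barrier in electronic energy at B3LYP-D3(BJ)/def2-SVP in the gas phase is 7.8 kcal/mol higher than counted from the separated molecules. Keep basis-set superposition in mind: with a double-zeta basis, partners that sit close use each other's basis functions, so the complex and the saddle point both come out a few kcal/mol too low relative to the separated molecules.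

The next question is what a change of level does while the structures stay fixed. One set of structures, the saddle point and the minima on both sides as optimised at B3LYP-D3(BJ)/def2-SVP, gives a barrier in electronic energy above the separated molecules in the gas phase of 3.9 kcal/mol at B3LYP-D3(BJ)/def2-SVP, 2.7 kcal/mol at B3LYP-D3(BJ)/6-31G(d), 7.2 kcal/mol at ωB97X-D/6-311+G(d,p), 9.0 kcal/mol at ωB97X-D/def2-TZVP and 7.0 kcal/mol at ωB97M-V/def2-TZVP. Each of these can be placed against the level of the geometries. Staying with the same functional, with B3LYP-D3(BJ)/def2-SVP as the reference, B3LYP-D3(BJ)/6-31G(d)//B3LYP-D3(BJ)/def2-SVP gives a barrier, counted from the separated molecules, that is 1.2 kcal/mol lower, in electronic energy in the gas phase. Next, with B3LYP-D3(BJ)/def2-SVP as the reference, ωB97X-D/6-311+G(d,p)//B3LYP-D3(BJ)/def2-SVP gives a barrier, counted from the separated molecules, that is 3.3 kcal/mol higher, in electronic energy in the gas phase. Finally, with B3LYP-D3(BJ)/def2-SVP as the reference, ωB97X-D/def2-TZVP//B3LYP-D3(BJ)/def2-SVP gives a barrier, counted from the separated molecules, that is 5.1 kcal/mol higher, in electronic energy in the gas phase.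

Continuum solvent models come last, and the calculation has four of them. In the first case, at B3LYP-D3(BJ)/def2-SVP, in electronic energy, a conductor-like polarizable continuum model of acetonitrile in place of the gas phase raises the barrier, counted from the separated molecules, by 3.0 kcal/mol. With the companion model, at B3LYP-D3(BJ)/def2-SVP, in electronic energy, the SMD (solvation model based on density) continuum model of acetonitrile in place of the gas phase raises the barrier, counted from the separated molecules, by 2.1 kcal/mol. For the other solvent, at B3LYP-D3(BJ)/def2-SVP, in electronic energy, a conductor-like polarizable continuum model of toluene in place of the gas phase raises the barrier, counted from the separated molecules, by 1.7 kcal/mol. Its second model completes the set: at B3LYP-D3(BJ)/def2-SVP, in electronic energy, the SMD (solvation model based on density) continuum model of toluene in place of the gas phase moves the barrier, counted from the separated molecules, by 0.9 kcal/mol: the two values count as about the same.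

What remains is where the step leads. The calculation reports a reaction energy of -111.4 kcal/mol between the separate, relaxed molecules of the two sides, in electronic energy at ωB97M-V/def2-TZVP//B3LYP-D3(BJ)/def2-SVP in the gas phase. The path spans a reaction energy of -106.2 kcal/mol between the minima at the two ends of the path, in electronic energy at ωB97M-V/def2-TZVP//B3LYP-D3(BJ)/def2-SVP in the gas phase. The same path also shows a reaction energy of -102.8 kcal/mol between the minima at the two ends of the path, in electronic energy at B3LYP-D3(BJ)/def2-SVP in the gas phase. The blind forecast of -80.0 kcal/mol for the reaction energy in electronic energy between the separate, relaxed molecules of the two sides at ωB97M-V/def2-TZVP//B3LYP-D3(BJ)/def2-SVP in the gas phase lies 31.4 kcal/mol over the calculated value.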